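`C[C:3](C)=[S+:4][O-:6].c1cncc([C:5]#[CH:1])c1>>C[C:3]1(C)[S:4][O:6][C:5](c2cccnc2)=[CH:1]1`

`C[C:3](C)=[S+:4][O-:6].O=[N+]([O-])c1ccc([C:5]#[CH:1])cc1>>C[C:3]1(C)[S:4][O:6][C:5](c2ccc([N+](=O)[O-])cc2)=[CH:1]1`

The two reactions drawn here belong to one class: read from left to right, each is a 1,3-dipolar cycloaddition of a sulfine (a thiocarbonyl oxide) to an alkyne.

The single change between the two structures is the group on C5: a 3-pyridyl group in the 3-pyridyl member and a 4-nitrophenyl group in the 4-nitrophenyl member. The 3-pyridyl group is a ring of five carbons and one nitrogen, with one ring carbon between that nitrogen and the carbon bound to C5. The 4-nitrophenyl group is a benzene ring bound to C5, with a nitro group on the opposite ring carbon. Both members share the sulfine: C3 carries two methyl groups and a double bond to S4, and S4, with a formal positive charge, is bonded to O6, with a formal negative charge. The alkyne is terminal: a triple bond joins C1, which carries a hydrogen, to C5, which carries the varied group. In both reactions two bonds form, C3-C1 and O6-C5, and as drawn no bond breaks. C3-S4 drops to a single bond, and C1-C5 is a double bond in the product. The varied group sits directly on C5, an atom that gains a bond. Each product is a neutral five-membered ring, running C3, S4, O6, C5, C1. In it, C3 keeps its two methyl groups, C1 its hydrogen and C5 the varied group.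

Both levels are asked on one set of geometries, optimised at B3LYP-D3(BJ)/def2-SVP; the two barriers have one kind of zero: the separated molecules; a gap is called only where it is larger than 1.0 kcal/mol; the kind of energy and the medium stay the same throughout: electronic energy, in the gas phase.

At B3LYP-D3(BJ)/def2-SVP the barrier is 12.2 kcal/mol for the 3-pyridyl member and 11.9 kcal/mol for the 4-nitrophenyl member, a gap of 0.3 kcal/mol: too close to call.

At B3LYP-D3(BJ)/def2-TZVP, the 3-pyridyl member has a barrier of 19.9 kcal/mol and the 4-nitrophenyl member one of 18.4 kcal/mol: the 4-nitrophenyl member has the lower one, by 1.5 kcal/mol.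

The change from B3LYP-D3(BJ)/def2-SVP to B3LYP-D3(BJ)/def2-TZVP moves the 3-pyridyl member's barrier by +7.7 kcal/mol and the 4-nitrophenyl member's by +6.5 kcal/mol; with its sign, as the 4-nitrophenyl member's barrier less the 3-pyridyl member's, the gap reads -0.3 kcal/mol and then -1.5 kcal/mol: a move of 1.2 kcal/mol.

With 562 pairs of 457 reactions of this class counted, a barrier's move has a median size of 8.1 kcal/mol, a gap's move one of 0.6 kcal/mol, and eight of ten gaps move by no more than 1.0 kcal/mol; where the gap is called at B3LYP-D3(BJ)/def2-SVP, in 276 pairs, the order holds at B3LYP-D3(BJ)/def2-TZVP in 217, turns in none and is too close to call in 59; this pair is one of those counted.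

Turning to a further pair of the class, take the gap at B3LYP-D3(BJ)/def2-SVP as the estimate of the gap at B3LYP-D3(BJ)/def2-TZVP, usually to within 1.0 kcal/mol; the barriers themselves move at least twice as far: 8.1 kcal/mol in the median against 0.6 kcal/mol; none of these numbers says how accurate either level is.

This pair's gap moves by 1.2 kcal/mol, beyond the 1.0 kcal/mol that eight of ten keep; and an order that cannot be called at B3LYP-D3(BJ)/def2-SVP is called at B3LYP-D3(BJ)/def2-TZVP: the lower barrier is the 4-nitrophenyl member's.

How often such an estimate holds was counted on some computed cases of the class; for further cases it may hold less often.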